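Let me look at the step: `[C@H]1(CC[C@@H](n2cc(-c3ccc(cc3)Oc3ccccc3)c3c2ncnc3N)CC1)[N:6](CCC[CH2:3][Br:1])CC(O)=O>>c1(c2c(ncnc2N)n([C@H]2CC[C@@H](CC2)[N+:6]2(CC(O)=O)[CH2:3]CCC2)c1)-c1ccc(Oc2ccccc2)cc1.[Br-:1]`.

The forecaster reasoned that a neutral molecule would give a separated cation and anion, and that this would be the main issue. In kind, the step is a displacement of bromide by an amine of the same chain, which closes a ring.

I read the drawing. N6 bears a cyclohexane ring, a carboxylic acid arm and a four-carbon chain. The chain ends in C3, and C3 carries Br1. N6-C3 forms. C3-Br1 breaks. Those are my two bonds. In the product the new ring has five atoms.

Back to the forecaster's line. The forecaster reasoned that nothing around the molecule would ease the growing charges. It expected that cost to push the barrier up. The forecaster argued that the transition state should be late. C3-Br1 should be stretched far, and N6-C3 should be fairly short.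

Now the other side of that reasoning. Bromide should be a good leaving group. C3 should be open to attack as an unhindered primary carbon. Five-membered closure should help too. The nitrogen should be a fairly good nucleophile. The acid hydrogen might cost something in the reactant, and it might help the bromide at the saddle point. The forecaster expected those two effects to roughly cancel.

I have three items to check: one barrier and two lengths. I take them one at a time.

A neural network potential named OrbMol v2 yielded structures and energies. The zero is the starting minimum, with gas-phase free energy (low modes treated after Grimme, at 298 K and 1 atm), where nothing else is named.

How high is the climb? The computation finds a 30.7 kcal/mol barrier. The blind forecast of 23.0 kcal/mol for the barrier lies 7.7 kcal/mol under the calculated value. For the whole step I write down a reaction energy that comes to 8.3 kcal/mol from start to end of the path, the products staying together as an ion pair. The path was traced from one initial conformer.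

What do the bonds look like at the saddle point? The Wiberg bond orders stem from GFN2-xTB. I find an N6-C3 bond order of 0.37 in the transition structure beside a C3-Br1 bond order of 0.50.

Now the lengths, one bond at a time. I begin with N6-C3. The product carries N6-C3 measuring 1.54 Å at the path's product end. The transition state carries N6-C3 measuring 1.97 Å at the saddle. The guess of 2.05 Å for N6-C3 is 0.08 Å longer than the calculated value.

The other bond is C3-Br1. The reactant carries a C3-Br1 separation of 1.95 Å at the path's start. The transition state carries a C3-Br1 length of 2.57 Å in the transition structure. The guess of 2.60 Å for C3-Br1 is 0.03 Å longer than the calculated value. The potential stands in for ωB97M-V/def2-TZVPD. The uphill reaction energy belongs to the gas phase. A polar solvent stabilises the ammonium and bromide ions, and there such a ring closure runs downhill.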